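In `CC[C@:8]1(c2ccccn2)[CH2:2][C:4](=O)[O:9]1>>CC[C:8](c1ccccn1)=[O:9].O=[C:4]=[CH2:2]` the bonds to break are C2-C8 and O9-C4, and the bonds to make into double bonds are C2-C4 and C8-O9.

As drawn, from left to right, this step is a [2+2] cycloreversion of a beta-lactone to a ketene and a carbonyl compound.

What does the starting molecule hold? The reactant, `CC[C@:8]1(c2ccccn2)[CH2:2][C:4](=O)[O:9]1`, has a four-membered ring made of C8, C2, C4 and O9. C8 is joined to C2 and to O9, and C4 is joined to C2 and to O9. C2 is a methylene carbon with two hydrogens. C4 is the carbonyl carbon of the ring, and O9 is the ring oxygen. The oxygen of the carbonyl group carries no label, and its double bond to C4 stands on both sides of the arrow.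

What sits at the reacting atoms? All the substitution lies on C8, which bears an ethyl group and a pyridine ring, joined through the carbon next to the pyridine nitrogen. With C2 and O9, that makes four different groups on C8, and the structure as drawn gives this carbon a defined configuration. Neither the ethyl group nor the pyridine ring holds a labelled atom, and both remain on C8 across the arrow.

How do the changes divide the ring? C2-C8 and O9-C4 share no atom. The ring therefore comes apart into two molecules, one holding C8 and O9, the other C2 and C4.

What is new in the products? C8-O9 rises to a double bond in the ketone `CC[C:8](=[O:9])c1ccccn1`, where C8 bears the ethyl group, the pyridine ring and O9. C2-C4 rises to a double bond in the ketene `[CH2:2]=[C:4]=O`, where C4 bears two double bonds and C2 is a methylene end.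

Electronic energies in the gas phase, barriers from the reactant at its lowest located minimum; both levels on geometries from B3LYP-D3(BJ)/def2-SVP.

The barrier of this step: 48.9 kcal/mol at B3LYP/def2-SVP; 48.3 kcal/mol at B3LYP-D3(BJ)/def2-SVP; the move, -0.6 kcal/mol.

The class's own record, 161 steps computed alike: a median move of -0.6 kcal/mol, eight of ten from -1.1 kcal/mol to 0.0 kcal/mol: this step lies inside that span.

What to allow for on a next step of this class computed alike: 0.6 kcal/mol around the barrier at B3LYP/def2-SVP with the class's median added, as in eight of ten or more of these steps.

Held against this step: the sum, 48.3 kcal/mol, lies 0.0 kcal/mol from the barrier at B3LYP-D3(BJ)/def2-SVP, 48.3 kcal/mol: inside the allowance. On the same geometries the more reliable ωB97M-V/def2-TZVP gives this step a barrier of 55.6 kcal/mol.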